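Study notes, ring opening of two sulfur six-rings. Start with what is drawn: `CC(=O)N(C)[C:8]1=[CH:1][CH:5]=[CH:2][CH2:9][S:7]1` and `COC(=O)[C:8]1=[CH:1][CH:5]=[CH:2][CH2:9][S:7]1`. Each ring has six atoms: S7, the saturated carbon C9 and the four alkene carbons C8, C1, C5 and C2. S7 sits between C8 and C9, and C9 carries two hydrogens. The two rings differ in one group, the one on C8: acetyl(methyl)amino in the first, with its nitrogen bonded to C8, and methoxycarbonyl in the second, with its carbonyl carbon bonded to C8.

The reaction as drawn for the first ring: `CC(=O)N(C)[C:8]1=[CH:1][CH:5]=[CH:2][CH2:9][S:7]1>>CC(=O)N(C)[C:8](/[CH:1]=[CH:5]\[CH:2]=[CH2:9])=[S:7]`. The second opens in the same way. S7-C9 breaks, so the ring becomes an open chain. S7-C8 rises to a double bond, and C9-C2 rises to a double bond at the other end of the chain; between them, C8-C1 and C5-C2 drop to single bonds and C1-C5 rises to a double bond. The changed group thus sits next to a reacting atom: C8 is bonded to S7, which loses its bond to C9.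

From the structures one would expect a group with a lone pair on C8 to help the forming carbon-sulfur double bond. Such a group should then stabilise the product and the transition state on the way there. The forecaster reasoned that the nitrogen of the acetyl(methyl)amino group would feed electron density into C8. The forecaster judged that the acetyl on that nitrogen would weaken this donation. The forecaster thought that the methoxycarbonyl group would be an acceptor offering little help to the forming double bond. The forecaster concluded that the acetyl(methyl)amino member would have the lower barrier, and it thought that the tempered donor would set the size of the gap.

The setting, unless another is named: electronic energy, ωB97M-V/def2-TZVP//B3LYP-D3(BJ)/def2-SVP, the gas phase, with a barrier measured from the reactant at its lowest located minimum. On the two barriers: the blind forecast that the acetyl(methyl)amino member would have the lower barrier holds: the barrier in electronic energy above the reactant at its lowest located minimum at ωB97M-V/def2-TZVP//B3LYP-D3(BJ)/def2-SVP in the gas phase for the methoxycarbonyl member, 35.8 kcal/mol, is higher than that for the acetyl(methyl)amino member, 33.1 kcal/mol. The blind forecast of 3.0 kcal/mol for the gap by which the acetyl(methyl)amino member would lie below the other, both barriers taken in electronic energy above the reactant at its lowest located minimum at ωB97M-V/def2-TZVP//B3LYP-D3(BJ)/def2-SVP in the gas phase, came out 0.3 kcal/mol too large, which counts as a hit. Going from one member to the other, the barrier in electronic energy above the reactant at its lowest located minimum at ωB97M-V/def2-TZVP//B3LYP-D3(BJ)/def2-SVP in the gas phase of the acetyl(methyl)amino member lies 2.7 kcal/mol below that of the methoxycarbonyl member.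

Now the saddle points. The bond to ask about is S7-C9, the one drawn as breaking. By bond order is meant the Wiberg bond order in the IAO basis, at B3LYP-D3(BJ)/def2-SVP. By that measure, the share of its change in bond order that S7-C9 has made at the transition state of the acetyl(methyl)amino member, 68%, is smaller than that at the transition state of the methoxycarbonyl member, 77%. Placed on the path, the transition state is late in both members.

Next, where the step ends once the chain has formed: the reaction energy in electronic energy between the reactant and the product, each at its lowest located minimum at ωB97M-V/def2-TZVP//B3LYP-D3(BJ)/def2-SVP in the gas phase for the methoxycarbonyl member, 25.3 kcal/mol, is higher than that for the acetyl(methyl)amino member, 15.3 kcal/mol. Back to the barriers for a final comparison: the barrier in electronic energy above the reactant at its lowest located minimum at B3LYP-D3(BJ)/def2-SVP in the gas phase for the acetyl(methyl)amino member, 26.2 kcal/mol, is lower than that for the methoxycarbonyl member, 28.5 kcal/mol.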